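`[CH2:9]=[N+:6]=[N-:5].CN(C)C(=O)[C:3](C)=[CH2:2]`

Start with the two bonds you have to make, C9-C3 and N5-C2, and read them off the drawing: `[CH2:9]=[N+:6]=[N-:5].CN(C)C(=O)[C:3](C)=[CH2:2]>>CN(C)C(=O)[C@@:3]1(C)[CH2:9][N:6]=[N:5][CH2:2]1`. As drawn, from left to right, this step is a 1,3-dipolar cycloaddition of a diazo compound to an alkene. What are the two molecules on the left? One is diazomethane, a chain of three atoms: the methylene carbon C9, then N6 with a formal plus charge, then the terminal N5 with a formal minus charge. The other is an alkene whose double bond runs from the methylene end C2 to C3, and C3 carries a methyl group and the dimethylamide group, attached through its carbonyl carbon. Do you have to break any bond outright? No, two double bonds give way instead: C9-N6 drops to a single bond, and C3-C2 drops to a single bond. What stands on the right? One neutral molecule, a five-membered ring with the atoms C3, C9, N6, N5 and C2 in sequence, and a double bond between the two nitrogens. The formal charges on N6 and N5 are gone. C3 now has four carbon neighbours: its methyl group, the carbonyl carbon, C9 and C2. Only the level of the energy changes: the geometries are those of B3LYP-D3(BJ)/def2-SVP; a reaction energy is the difference between the separate, relaxed molecules of the two sides; the comparison is of electronic energies in the gas phase. From B3LYP-D3(BJ)/def2-SVP to B3LYP-D3(BJ)/def2-TZVP this step's reaction energy goes from -30.5 kcal/mol to -26.0 kcal/mol; the shift is +4.5 kcal/mol. Over 719 counted steps of this class, the median shift is +4.7 kcal/mol and eight of ten fall between +3.8 kcal/mol and +6.3 kcal/mol; among those counted, this step lies inside that span. On a further step of the class, add 4.7 kcal/mol to the value at B3LYP-D3(BJ)/def2-SVP, and the result estimates its reaction energy at B3LYP-D3(BJ)/def2-TZVP, give or take 1.6 kcal/mol, that span's farthest reach from its median; the margin is on the shift between the two levels alone, not on how accurate either level is. Applied to this step, the rule turns -30.5 kcal/mol into -25.8 kcal/mol (plus 4.7 kcal/mol), against -26.0 kcal/mol at B3LYP-D3(BJ)/def2-TZVP, a gap of 0.2 kcal/mol, inside the margin. For steps of this kind the more reliable ωB97M-V/def2-TZVP puts the reaction energy about 11 kcal/mol lower than B3LYP-D3(BJ)/def2-TZVP does, which would make it about -37 kcal/mol for this step.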